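What sits on the reacting atoms? In `C=C[CH2:7][CH2:5][O:6][C:3](C(F)(F)F)=[O:1]>>C=C[CH:7]=[CH2:5].FC(F)(F)[C:3](=[O:6])[OH:1]`, C7 carries a vinyl group, its neighbour C5 carries the ester oxygen O6, and C3 carries a trifluoromethyl group. What must change can be read off the drawing: the H7-C7 bond breaks, the C5-O6 bond breaks, and the H7-O1 bond forms. C7-C5 rises to a double bond, O6-C3 rises to a double bond, and C3-O1 drops to a single bond. The reacting atoms form a ring of six atoms at the transition state.

As drawn, from left to right, this step is an ester pyrolysis (syn elimination of an acid from a carboxylic or carbonic ester).

How high is the climb, and what can the structures alone say about it? The forecaster reasoned that the trifluoromethyl group would stabilise negative charge developing on the acid fragment. It reasoned, mistakenly, that the vinyl group would delocalise positive character developing at C5 and C7; in an ester pyrolysis that character builds at C5, whereas the vinyl group sits on C7, which gives up a proton. The forecaster concluded that both effects should place the barrier well below that of a simple alkyl acetate.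

And what of the far end of the path? The forecaster reasoned that one carbon-oxygen bond and one carbon-hydrogen bond would be traded for a carbon-carbon pi bond and an oxygen-hydrogen bond. It expected conjugation in the product to help, and it expected the loss of a sigma bond for a pi bond to cost. It expected the electronic reaction energy to be uphill.

Which energy is meant, and counted from where? What follows is electronic energy at ωB97M-V/def2-TZVP on geometries from B3LYP-D3(BJ)/def2-SVP in the gas phase wherever nothing else is named, with each barrier counted from the reactant at its lowest located minimum. The climb to the saddle point comes out as a barrier of 49.9 kcal/mol in electronic energy above the reactant at its lowest located minimum at ωB97M-V/def2-TZVP//B3LYP-D3(BJ)/def2-SVP in the gas phase. The blind forecast of 36.0 kcal/mol for the barrier in electronic energy above the reactant at its lowest located minimum at ωB97M-V/def2-TZVP//B3LYP-D3(BJ)/def2-SVP in the gas phase came out 13.9 kcal/mol too low.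

Can one number serve for a molecule that vibrates? With zero-point energy included, the step has a barrier of 45.1 kcal/mol in electronic energy with zero-point energy above the reactant at its lowest located minimum at ωB97M-V/def2-TZVP//B3LYP-D3(BJ)/def2-SVP in the gas phase. The next question concerns heat, and the calculation answers with a barrier of 45.2 kcal/mol in enthalpy above the reactant at its lowest located minimum at ωB97M-V/def2-TZVP//B3LYP-D3(BJ)/def2-SVP in the gas phase.

The quantity that enters the rate of a step is the difference between the transition state and the reactant with all thermal terms counted. The harmonic route gives a barrier of 43.9 kcal/mol in free energy (harmonic, 1 atm) above the reactant at its lowest located minimum at ωB97M-V/def2-TZVP//B3LYP-D3(BJ)/def2-SVP in the gas phase. How much hangs on the low modes? The computed answer is a barrier of 44.5 kcal/mol in free energy (low modes after Grimme, 1 atm) above the reactant at its lowest located minimum at ωB97M-V/def2-TZVP//B3LYP-D3(BJ)/def2-SVP in the gas phase. And the standard state? On the harmonic route, the other standard state comes with a barrier of 43.9 kcal/mol in free energy (harmonic, 1 M) above the reactant at its lowest located minimum at ωB97M-V/def2-TZVP//B3LYP-D3(BJ)/def2-SVP in the gas phase. On the low-mode route, it comes with a barrier of 44.5 kcal/mol in free energy (low modes after Grimme, 1 M) above the reactant at its lowest located minimum at ωB97M-V/def2-TZVP//B3LYP-D3(BJ)/def2-SVP in the gas phase.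

Where does the step lead? The path shows a 7.5 kcal/mol reaction energy in electronic energy between the minima at the two ends of the path at B3LYP-D3(BJ)/def2-SVP in the gas phase. The same path carries an 8.2 kcal/mol reaction energy in electronic energy between the minima at the two ends of the path at ωB97M-V/def2-TZVP//B3LYP-D3(BJ)/def2-SVP in the gas phase. The step comes to a 16.0 kcal/mol reaction energy in electronic energy between the separate, relaxed molecules of the two sides at ωB97M-V/def2-TZVP//B3LYP-D3(BJ)/def2-SVP in the gas phase. The blind forecast of 6.0 kcal/mol for the reaction energy in electronic energy between the separate, relaxed molecules of the two sides at ωB97M-V/def2-TZVP//B3LYP-D3(BJ)/def2-SVP in the gas phase came out 10.0 kcal/mol too low.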